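In `C[C@H:9]([O:6]N)[C@H:1]1C[O:4]1>>C[C@H:9]1[O:4]C[C@@H:1]1[O:6]N`, C1-O6 forms, C9-O4 forms, C1-O4 breaks and C9-O6 breaks. Two carbon-oxygen bonds form and two carbon-oxygen bonds break: this step and the other members of its class, steps that start from one molecule, taken from two public data sets and computed anew, share this pattern of bonds. The sorting looks at the changing bonds and at which of them share an atom, at nothing beyond in the molecule; the members hold up to 9 non-hydrogen atoms.

The reactant is one molecule with four carbons, two oxygens and a nitrogen, and its three-membered oxirane ring holds C1, O4 and a methylene carbon. C1 carries one hydrogen and, outside the ring, is bonded to C9. C9 carries a methyl group, one hydrogen and the aminooxy group, whose oxygen O6 is bonded to C9 and whose nitrogen bears two hydrogens. Both reacting carbons are stereocentres as drawn, and the two oxygens O4 and O6 are bonded to adjacent carbons. At the saddle point the reacting atoms C1, O6, C9 and O4 form a ring of four atoms. The product is an oxetane, whose four-membered ring holds O4, C9, C1 and the methylene carbon. In it C9 bears the ring oxygen O4, and C1 bears the aminooxy group through O6.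

Electronic energies in the gas phase, barriers from the minimum at the reactant end of the path; both levels on geometries from B3LYP-D3(BJ)/def2-SVP. 71.9 kcal/mol at B3LYP/def2-SVP, 71.3 kcal/mol at B3LYP-D3(BJ)/def2-SVP: this step's barrier moves by -0.6 kcal/mol between the two. The 127 steps of its class computed alike show -0.3 kcal/mol in the median for that change, eight of ten between -0.6 kcal/mol and 0.0 kcal/mol: this step lies at the lower edge of that span. In the median the class hardly moves, by -0.3 kcal/mol: what matters is the allowance; for a next step computed alike expect the barrier at B3LYP-D3(BJ)/def2-SVP within 0.3 kcal/mol of its barrier at B3LYP/def2-SVP plus the class's median: of the steps counted, eight of ten or more bear that out. If nothing is added, this step's barrier at B3LYP/def2-SVP is 0.6 kcal/mol off the one at B3LYP-D3(BJ)/def2-SVP; once the median is added the distance is 0.3 kcal/mol (the sum: 71.6 kcal/mol): within the allowance. This step belongs to the 127 steps counted.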